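The groups on and next to the reacting atoms can be read off `C[C@@H:3]1[CH:8]=[C:6](c2ncco2)[CH2:4][N:9]=[N:2]1>>C/[CH:3]=[CH:8]\[C:6](c1ncco1)=[CH2:4].[N:9]#[N:2]`. C3 bears a methyl group and one hydrogen and is a stereocentre; C4 is a methylene carbon with two hydrogens; C8 carries one hydrogen; and C6 bears an oxazole ring, attached through the ring carbon that stands between the oxazole nitrogen and the oxazole oxygen. N2 and N9 are bonded to each other, and each is bonded to one ring carbon. The step drawn here, read from left to right, is a retro-Diels-Alder loss of dinitrogen from a 3,6-dihydropyridazine to a diene.

The reactant `C[C@@H:3]1[CH:8]=[C:6](c2ncco2)[CH2:4][N:9]=[N:2]1` is a six-membered ring of four carbon atoms and two nitrogen atoms. Going round it, C3 is joined to C8, C8 to C6, C6 to C4, C4 to N9, N9 to N2, and N2 back to C3. Two double bonds stand in the ring as drawn, one between C8 and C6 and one between N9 and N2, with C3 and C4 as the saturated ring carbons between them. The methyl group stands directly on C3, an atom of a breaking bond; the oxazole ring stands on C6, one atom removed from C4, the carbon of the other breaking bond.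

Two bonds are lost from the ring: C3-N2 breaks and C4-N9 breaks. C3-C8 rises to a double bond, C6-C4 rises to a double bond, and C8-C6 drops to a single bond. N9-N2 rises to a triple bond, and the two nitrogen atoms leave as dinitrogen, `N#N`. The four carbons C3, C8, C6 and C4 stay linked in the same sequence and make up the chain of the diene `[CH2:4]=[C:6](/[CH:8]=[CH:3]\C)c1ncco1`. In the diene, the methyl group stays on C3, at one end of the chain, and the oxazole ring stays on C6, an inner carbon. C4 is now a methylene end with its two hydrogens. As drawn, the methyl group and C6 stand on the same side of the double bond between C3 and C8. All bonds of the oxazole ring stay as drawn on both sides, and every hydrogen stays on its carbon.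

Counted from the minimum at the reactant end of the path, the energies are electronic, at B3LYP-D3(BJ)/def2-SVP in the gas phase; how far a bond has come is measured by the share made of its change in Wiberg bond order from end to end of the path. The step has a barrier of 12.2 kcal/mol and a reaction energy of -31.0 kcal/mol. The saddle point in numbers: C3-N2 1.92 Å (bond order 0.52) and C4-N9 1.79 Å (bond order 0.61). 41%: so far, on the mean, the two breaking bonds have come at the saddle point; over 274 steps of the class, computed alike, the median is 38%, and the middle eight tenths run from 35% to 41%: this step lies at the upper edge of that span, within a point of its end. Up to a reaction energy of -31.5 kcal/mol, their median, these steps make up the more downhill half, with saddle points at a median of 38%; the other half at 39%: within a point of each other: in this class the two halves do not part; this step is of the less downhill half. Its class beside two others computed alike, in the order of their median reaction energies; each gives that median and the median of how far the bonds have come at the saddle points: this step's class, 274 steps: -31.5 kcal/mol, 38%; a ring closure of an alpha-diazoimine to a 1,2,3-triazole, 54 steps: -22.4 kcal/mol, 20%; a [1,5]-sigmatropic hydrogen shift, 508 steps: -3.4 kcal/mol, 49%. On a next step of this step's class allow for 3 points to either side of the class's median: eight of ten or more of its steps lie within that.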